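What can be read off the drawings alone? Both members are unsaturated methylamides. The amino member is `C/[CH:1]=[C:8](/N)[C:3](=[O:9])[NH:6]C` and the methyl member is `C/[CH:1]=[C:8](/C)[C:3](=[O:9])[NH:6]C`. The reacting atoms C1, C8, C3 and N6 make a ring of four atoms at the transition state. N6-C1 forms and N6-C3 breaks. C8-C1 drops to a single bond, and C3-C8 rises to a double bond. The product of the amino member is `C[NH:6][CH:1](C)[C:8](N)=[C:3]=[O:9]`. The one group that differs sits on C8, an atom that is joined to both C1 and C3 but receives no new partner itself.

What would one guess before any energy is at hand? The forecaster reasoned that the methyl group would act on reactant, transition state and product about equally. It reasoned that an amino group on C8 would delocalize its lone pair through the double bond toward O9 (a mistake, since that lone pair reaches C1 and not the carbonyl), and that this would stabilize the reactant. The forecaster argued that the transition state would keep only part of that help, since the C8-C1 double bond is being used up there. From this one would expect the methyl member to have the lower barrier, by a moderate margin.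

Which convention do the energies follow? Throughout, energies are given in electronic energy at ωB97M-V/def2-TZVP//B3LYP-D3(BJ)/def2-SVP in the gas phase, unless something else is named, and a barrier is counted from the minimum at the reactant end of the path. On the two barriers, the blind forecast that the methyl member would have the lower barrier holds: the barrier in electronic energy above the minimum at the reactant end of the path at ωB97M-V/def2-TZVP//B3LYP-D3(BJ)/def2-SVP in the gas phase for the amino member, 66.4 kcal/mol, is higher than that for the methyl member, 59.9 kcal/mol. The calculation gives the distance between them directly: the barrier in electronic energy above the minimum at the reactant end of the path at ωB97M-V/def2-TZVP//B3LYP-D3(BJ)/def2-SVP in the gas phase of the amino member lies 6.5 kcal/mol above that of the methyl member.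

What has to be known about the two transition states? A word on definitions comes ahead of that: the charges are IAO charges and the bond orders are of Wiberg's kind, in the IAO basis, at B3LYP-D3(BJ)/def2-SVP. The migrating nitrogen is the natural place to start, with its two bonds. There the calculation finds that the two members are about the same in the share of its change in bond order that N6-C1 has made, the share of its change in bond order that N6-C3 has made and the charge on N6, all at the transition state. As to where the saddle point lies on the path, the transition state is central in both members. Then the carbon that receives the nitrogen: the charge on C1 at the transition state of the methyl member, 0.05 e, is more positive than that at the transition state of the amino member, 0.01 e. At the carbon that N6 leaves, the calculation gives a charge of 0.33 e on C3 at the transition state of the amino member and a charge of 0.35 e on C3 at the transition state of the methyl member.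

Where does each step end? According to the calculation, the reaction energy in electronic energy between the minima at the two ends of the path at ωB97M-V/def2-TZVP//B3LYP-D3(BJ)/def2-SVP in the gas phase for the amino member, 33.1 kcal/mol, is higher than that for the methyl member, 25.8 kcal/mol.

What do the barriers look like with the method of the geometries? The calculation gives a barrier for the amino member of 66.1 kcal/mol in electronic energy above the minimum at the reactant end of the path at B3LYP-D3(BJ)/def2-SVP in the gas phase. Beside it stands a barrier for the methyl member of 58.7 kcal/mol in electronic energy above the minimum at the reactant end of the path at B3LYP-D3(BJ)/def2-SVP in the gas phase.

One question is left, the size of the margin: the blind forecast of 4.0 kcal/mol for the gap by which the methyl member would lie below the other, both barriers taken in electronic energy above the minimum at the reactant end of the path at ωB97M-V/def2-TZVP//B3LYP-D3(BJ)/def2-SVP in the gas phase, came out 2.5 kcal/mol too small.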